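Bonds to make and break in `C[C:2]#[N+:4][CH-:7]/[C:5](C1CC1)=[N:1]/C>>C[c:2]1[n:4][cH:7][c:5](C2CC2)[n:1]1C`: C2-N1 is the one new bond, and no bond breaks outright. C2-N4, C5-N1 and C7-C5 each keep their two atoms and change order. The step drawn here, read from left to right, is a ring closure of a C-imidoyl nitrile ylide to an imidazole.

Start with the reactant, `C[C:2]#[N+:4][CH-:7]/[C:5](=[N:1]/C)C1CC1`, and read along its open chain of five reacting atoms: C2, N4, C7, C5, N1. C2 carries a methyl group and is triply bonded to N4. N4 has the formal plus charge and a single bond onward to C7. C7 bears one hydrogen and the formal minus charge. C5 comes next, bearing a cyclopropyl group and double-bonded to N1. N1 carries the second methyl group and closes the chain. As drawn, C2 and N1 each have two neighbours and are not bonded to each other. The cyclopropyl group is the one ring in the reactant, and none of its bonds changes; the same goes for the bonds to both methyl groups.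

C2-N1 forms and joins the two ends, which closes a five-membered ring. Written with localised bonds, that ring has C2-N4 dropping to a double bond, C7-C5 rising to a double bond and C5-N1 dropping to a single bond. The product, `C[c:2]1[n:4][cH:7][c:5](C2CC2)[n:1]1C`, is a neutral imidazole with no formal charges left. N1 now bears three groups: C2, C5 and its methyl group. N4 bears no substituent.

Both barriers are electronic energies in the gas phase, counted from the reactant at its lowest located minimum, on geometries from B3LYP-D3(BJ)/def2-SVP. This step's barrier reads 1.5 kcal/mol at B3LYP-D3(BJ)/def2-SVP and 0.9 kcal/mol at ωB97M-V/def2-TZVP, a move by -0.6 kcal/mol. The class's own record, 42 steps computed alike: a median move of -0.5 kcal/mol, eight of ten from -0.9 kcal/mol to +1.0 kcal/mol: this step lies inside that span. Between B3LYP-D3(BJ)/def2-SVP and ωB97M-V/def2-TZVP the class's median move is small, -0.5 kcal/mol: on a next step of this class computed alike it is the allowance that counts: 1.5 kcal/mol around the barrier at B3LYP-D3(BJ)/def2-SVP with the median added, as in eight of ten or more of these steps. For this step the sum is 1.0 kcal/mol and the barrier at ωB97M-V/def2-TZVP 0.9 kcal/mol: 0.1 kcal/mol apart, within the allowance; without the median added the miss is 0.6 kcal/mol; this step is itself among the 42 steps counted.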